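`CCOC(=O)[C@@H]1C(=O)C=C(Nc2ccc(N3CC[N:2](CC)CC3)cc2)C[C@H]1c1ccccc1.C[CH2:7][Br:8]`

Two bonds change in this drawing, N2-C7 and C7-Br8: `CCOC(=O)[C@@H]1C(=O)C=C(Nc2ccc(N3CC[N:2](CC)CC3)cc2)C[C@H]1c1ccccc1.C[CH2:7][Br:8]>>CCOC(=O)[C@@H]1C(=O)C=C(Nc2ccc(N3CC[N+:2](CC)([CH2:7]C)CC3)cc2)C[C@H]1c1ccccc1.[Br-:8]`. N2-C7 forms and C7-Br8 breaks. The step drawn here, read from left to right, is a displacement of halide from an alkyl halide by a tertiary amine. The substrate carries a six-membered ring with two nitrogens. N2 is the ring nitrogen that bears an ethyl group and two ring carbons, and the nitrogen across the ring from it is bonded to a benzene ring. C7 is the methylene carbon of the bromoethane, and it bears a methyl group and Br8. In the product N2 has four carbons on it and a formal positive charge, and Br8 stands alone as bromide with a formal negative charge. The ester group, the ketone and the phenyl group of the substrate sit on a separate ring, and none of their bonds change.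

The questions for the transition state are plain. How far apart are N2 and C7 there, how long has C7-Br8 become, and how straight is the line from N2 through C7 to Br8? The bromoethane has a C7-Br8 distance of 1.97 Å at the reactant end of the path. The calculation has lengths of 2.01 Å for N2-C7 and 2.59 Å for C7-Br8 at the transition state, with an angle N2-C7-Br8 of 157° at the transition state. On the other side stands an N2-C7 distance of 1.53 Å at the product end of the path.

Next come bond orders and charges: the charges are GFN2-xTB charges and the bond orders are of Wiberg's kind from GFN2-xTB, on the potential's geometries. What are the bond orders of the two changing bonds? The optimised structure has an N2-C7 bond order of 0.35 at the transition state and a C7-Br8 bond order of 0.50. Which partner gives up electrons? The substrate has given up charge at the transition state, and the bromoethane has taken up charge at the transition state.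

How high is the climb? For the energy, energies are given in free energy (low modes after Grimme, 1 atm) from OrbMol v2 in the gas phase and a barrier is counted from the complex of the two partners, unless something else is named. OrbMol v2 mimics ωB97M-V/def2-TZVPD; it is a neural network potential and no DFT calculation; only one starting conformer was followed. For this step the calculation gives a barrier of 35.4 kcal/mol.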